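`C[C:1]1([NH2:7])C([CH:8]=[O:4])[CH2:9]1`

Six atoms form the ring in which the bonds change at the saddle point: C1, N7, H7, O4, C8 and C9. In the reactant `C[C:1]1([NH2:7])C([CH:8]=[O:4])[CH2:9]1` the amino group stands on C1, a carbon of the three-membered ring, and the aldehyde group hangs on the neighbouring ring carbon.

Which bonds must change to reach `[H]/[N:7]=[C:1](\C)C1[CH:8]([OH:4])[CH2:9]1`? C1-C9 breaks and C9-C8 forms, so the methylene carbon C9 leaves C1 and joins the former aldehyde carbon; a new three-membered ring results, made of C8, C9 and the carbon that carried the aldehyde. N7-H7 breaks and O4-H7 forms, which moves the hydrogen from nitrogen to oxygen. C1-N7 rises to a double bond, and C8-O4 drops to a single bond. The product is an imine with a hydroxyl group on its ring.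

Where were the structures found? The saddle point and the minima on both sides of it were optimised at B3LYP-D3(BJ)/def2-SVP in the gas phase; the other levels are single points on these structures. For what comes next, energies are given in electronic energy at B3LYP-D3(BJ)/def2-SVP in the gas phase, unless something else is named, and a barrier is counted from the minimum at the reactant end of the path.

How does the barrier move when the dispersion term is left out and all else is kept? The calculation finds that going from B3LYP-D3(BJ)/def2-SVP to B3LYP/def2-SVP//B3LYP-D3(BJ)/def2-SVP, in electronic energy in the gas phase, moves the barrier, counted from the minimum at the reactant end of the path, by 0.1 kcal/mol, which counts as about the same.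

What does the change to the next level do? Here going from B3LYP-D3(BJ)/def2-SVP to M06-2X/def2-TZVP//B3LYP-D3(BJ)/def2-SVP, in electronic energy in the gas phase, raises the barrier, counted from the minimum at the reactant end of the path, by 5.8 kcal/mol.

And the remaining level? For it, going from B3LYP-D3(BJ)/def2-SVP to ωB97M-V/def2-TZVP//B3LYP-D3(BJ)/def2-SVP, in electronic energy in the gas phase, raises the barrier, counted from the minimum at the reactant end of the path, by 4.8 kcal/mol.

How high, then, is the barrier itself at each of the four? According to the calculation, the barrier in electronic energy above the minimum at the reactant end of the path in the gas phase, always with the saddle point and the minima on both sides as optimised at B3LYP-D3(BJ)/def2-SVP, comes to 40.7 kcal/mol at B3LYP-D3(BJ)/def2-SVP, 40.8 kcal/mol at B3LYP/def2-SVP, 46.4 kcal/mol at M06-2X/def2-TZVP and 45.5 kcal/mol at ωB97M-V/def2-TZVP.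

What lies at the other end of the path? At the geometry's own level the calculation gives a reaction energy of 2.7 kcal/mol in electronic energy between the minima at the two ends of the path at B3LYP-D3(BJ)/def2-SVP in the gas phase. With the dispersion term left out it gives a reaction energy of 2.4 kcal/mol in electronic energy between the minima at the two ends of the path at B3LYP/def2-SVP//B3LYP-D3(BJ)/def2-SVP in the gas phase. The third level yields a reaction energy of 2.1 kcal/mol in electronic energy between the minima at the two ends of the path at M06-2X/def2-TZVP//B3LYP-D3(BJ)/def2-SVP in the gas phase. The fourth yields a reaction energy of 2.9 kcal/mol in electronic energy between the minima at the two ends of the path at ωB97M-V/def2-TZVP//B3LYP-D3(BJ)/def2-SVP in the gas phase.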